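`O=c1o[cH:2][cH:9][cH:5][c:6]1F.[CH:8]#[CH:3]`

The bonds at stake, C6-C8 and C2-C3, are read off this drawing: `O=c1o[cH:2][cH:9][cH:5][c:6]1F.[CH:8]#[CH:3]>>O=C1O[C@H:2]2[CH:9]=[CH:5][C@:6]1(F)[CH:8]=[CH:3]2`. The step drawn here, read from left to right, is a Diels-Alder reaction of a 2-pyrone with an alkyne. The pyrone is a six-membered ring in which the ring oxygen stands next to a carbonyl carbon, and four further ring carbons, C2, C9, C5 and C6, run in that order from the oxygen back to the carbonyl carbon. C2, bonded to the ring oxygen, carries one hydrogen. C9 and C5 carry one hydrogen each. C6, bonded to the carbonyl carbon, carries fluorine. The alkyne is plain ethyne: C8 and C3 share a triple bond, and each has one hydrogen. Two bonds form and none breaks: C6-C8 forms at the fluorine-bearing carbon, and C2-C3 forms at the carbon next to the ring oxygen. C6-C5 drops to a single bond, C9-C2 drops to a single bond, and C5-C9 rises to a double bond. C8-C3 ends as a double bond. In the product, C6 is bonded to fluorine, the carbonyl carbon, C5 and C8, and C2 to oxygen, hydrogen, C9 and C3; both are drawn as stereocentres. The zero of every barrier is the separated molecules; the geometries are those optimised in the gas phase, and a solvent model enters by single-point energies on them; all barriers rest on electronic energies from B3LYP-D3(BJ)/def2-SVP. From the gas phase to a conductor-like polarizable continuum model of acetonitrile this step's barrier goes from 17.4 kcal/mol to 18.7 kcal/mol; that makes a shift of +1.3 kcal/mol. Looking at all 389 counted steps of this class, the median shift of the barrier is +1.3 kcal/mol; eight of ten lie between +0.4 kcal/mol and +2.2 kcal/mol; this step belongs to those counted and lies within that span. Turning to a further step of this class, to get the barrier in the conductor-like model of acetonitrile, add 1.3 kcal/mol to the one in the gas phase; the margin that goes with the estimate is 0.9 kcal/mol (so far does the span reach from its median); the margin tells how well the one medium's barrier can stand in for the other's, nothing on the continuum model's accuracy; at 0.9 kcal/mol the margin is over half of the median's 1.3 kcal/mol: the rule says which way the barrier shifts rather than how far. Put to this step, the rule gives 17.4 kcal/mol plus 1.3 kcal/mol, or 18.7 kcal/mol: to the tenth the barrier computed in the conductor-like model of acetonitrile; without the 1.3 kcal/mol of the rule the gap is 1.3 kcal/mol.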